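The groups at the reacting atoms can be read straight off the drawing, `[F:2][C:1][F:6].FC(F)(F)[C:8]#[C:4]Oc1ccccc1>>FC(F)(F)[C:8]1=[C:4](Oc2ccccc2)[C@@:1]1([F:2])[F:6]`. On the left, C1 carries two fluorine atoms, F2 and F6, and has no other neighbour. In the other reactant, C8 bears a trifluoromethyl group and C4 bears an oxygen atom, and that oxygen links C4 to a phenyl ring. The step drawn here, read from left to right, is an addition of a singlet carbene to an alkyne (a cyclopropene forms).

The carbene is difluorocarbene, `F[C]F`, a neutral carbon with two bonds. The alkyne, `FC(F)(F)[C:8]#[C:4]Oc1ccccc1`, is an alkynyl phenyl ether: a triple bond between C8 and C4, with a different substituent at each end. The product, `FC(F)(F)C1=C(Oc2ccccc2)C1(F)F`, is a difluorocyclopropene with a phenoxy group on one carbon of its double bond and a trifluoromethyl group on the other.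

Two bonds are new on the product side, C1-C8 and C1-C4, and the carbene carbon is an end of each. No drawn bond is gone. C8-C4 is a triple bond on the left and a double bond on the right. The three-membered ring consists of C1, C4 and C8. C1 has four neighbours on the right: F2, F6, C4 and C8. C4 has three, counting the phenoxy oxygen, and C8 has three, counting the carbon of the trifluoromethyl group. Every atom of both reactants appears in the product, and each molecule is drawn neutral.

A reaction energy is the difference between the separate, relaxed molecules of the two sides; the geometries come from B3LYP-D3(BJ)/def2-SVP and stay the same at both levels; all energies are electronic energies in the gas phase. For this step the calculation gives a reaction energy of -58.8 kcal/mol at M06-2X/def2-TZVP and of -56.5 kcal/mol at ωB97M-V/def2-TZVP, a shift of +2.3 kcal/mol. For this class (239 counted steps), shifts run from +1.9 kcal/mol to +3.4 kcal/mol in eight cases of ten, with a median of +2.7 kcal/mol; this step, one of those counted, lies inside that span. For a further step in this class, its reaction energy at M06-2X/def2-TZVP plus 2.7 kcal/mol stands for the one at ωB97M-V/def2-TZVP, with a margin of 0.8 kcal/mol (how far the span above reaches from its median); what the margin covers is the shift's spread among the counted steps, not the error of either level. For this step the rule yields -58.8 kcal/mol plus 2.7 kcal/mol, that is -56.1 kcal/mol; the calculation at ωB97M-V/def2-TZVP has -56.5 kcal/mol; the difference, 0.4 kcal/mol, is inside the margin.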